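`C/C(c1ccncc1)=[C:1]1/[CH2:2][C:7](=O)[O:5]1`

Which bonds have to be broken, and which have to gain order, among C2-C1, C7-O5, C2-C7 and O5-C1 in `C/C(c1ccncc1)=[C:1]1/[CH2:2][C:7](=O)[O:5]1>>CC(c1ccncc1)=[C:1]=[O:5].O=[C:7]=[CH2:2]`?

The step drawn here, read from left to right, is a [2+2] cycloreversion of a 4-alkylidene beta-lactone to two ketenes.

What is the molecule on the left? The reactant `C/C(=C1/CC(=O)O1)c1ccncc1` holds a four-membered ring of three carbons and one oxygen. An exocyclic double bond joins this ring to a carbon that bears a methyl group and a pyridyl group, and the pyridyl group is attached through the ring carbon opposite its nitrogen.

What sits at the reacting atoms? C1 carries that exocyclic double bond. C2 is a methylene carbon with two hydrogens. C7 carries a carbonyl oxygen outside the ring. O5 is the ring oxygen.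

Which bonds are gone on the right? C2-C1 breaks and C7-O5 breaks. These are opposite sides of the ring.

What is new on the right? No new pair of atoms is joined. C2-C7 rises to a double bond, and O5-C1 rises to a double bond.

What are the two molecules on the right? The first is `CC(=[C:1]=[O:5])c1ccncc1`, a ketene with C1 as its central carbon and O5 as its oxygen, and its terminal carbon bears the methyl and pyridyl groups. The second is `[CH2:2]=[C:7]=O`, a ketene with C7 as its central carbon and C2 as its methylene end.

Both reaction energies are differences between the separate, relaxed molecules of the two sides, product side less reactant side; a single level serves throughout, B3LYP-D3(BJ)/def2-SVP in the gas phase, for geometries and harmonic frequencies too; the class is one in which one molecule becomes two.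

In electronic energy the reaction energy is 28.2 kcal/mol, with zero-point energy 23.3 kcal/mol: this step's correction comes to -4.9 kcal/mol.

Zero-point energy is what vibrations hold even at absolute zero; two molecules made from one have fewer vibrations together than the one had.

Over 8,144 computed steps of every class in which one molecule becomes two (up to 24 non-hydrogen atoms), the corrections have their median at -3.8 kcal/mol; -5.0 kcal/mol to -2.4 kcal/mol holds four in five; so a step of no known class is estimated by its electronic reaction energy less 3.8 kcal/mol, with 1.4 kcal/mol as the margin.

Narrowed to this class (54 counted steps) the median correction is -4.9 kcal/mol and four in five fall between -5.3 kcal/mol and -4.5 kcal/mol; this step's own correction lies inside that range.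

The reaction energy with zero-point energy of a further step of this class is estimated by its electronic reaction energy less 4.9 kcal/mol, the margin being 0.4 kcal/mol, as far as that range reaches from the median; such a margin covers the correction alone and says nothing of how accurate either reaction energy is.

On this step, by the count of molecules alone, 28.2 kcal/mol less 3.8 kcal/mol gives 24.4 kcal/mol, 1.1 kcal/mol from the computed 23.3 kcal/mol: inside the count's margin of 1.4 kcal/mol.

With the class's median, 28.2 kcal/mol less 4.9 kcal/mol, the estimate for this step, 23.3 kcal/mol, meets the computed value to the tenth; the nearer estimate is the class's.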